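Exam question: for the step `CC/[CH:2]=[N+:4](/C)[O-:7].FC(F)[C:1]#[CH:3]>>CC[C@@H:2]1[N:4](C)[O:7][CH:3]=[C:1]1C(F)F`, what is "the barrier", and how many numbers can that word stand for?

The ring in which the bonds change has five atoms: C2, N4, O7, C3 and C1. Two new bonds close it, C2-C1 and O7-C3. C2 carries the ethyl group and a hydrogen, C1 carries the difluoromethyl group, and C3 carries a hydrogen. In the same step C2-N4 drops to a single bond and C1-C3 drops to a double bond. The step drawn here, read from left to right, is a 1,3-dipolar cycloaddition of a nitrone to an alkyne.

The saddle point of this step is one structure. Three things are open about its energy. How high does it lie above the two molecules apart? What becomes of that height when the count starts from the complex of the two partners? How far does the height move when the structures stay and the level of theory changes?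

A height needs a convention: energies are given in electronic energy at ωB97M-V/def2-TZVP//B3LYP-D3(BJ)/def2-SVP in the gas phase, unless something else is named, and a barrier is counted from the separated molecules. On that convention the step has a barrier in electronic energy above the separated molecules at ωB97M-V/def2-TZVP//B3LYP-D3(BJ)/def2-SVP in the gas phase that comes to 8.7 kcal/mol.

The starting point comes next. The two partners also form a complex, a minimum at the reactant end of the path, and this minimum is a zero of its own. The same saddle point then carries a barrier in electronic energy above the complex of the two partners at ωB97M-V/def2-TZVP//B3LYP-D3(BJ)/def2-SVP in the gas phase that comes to 15.7 kcal/mol.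

The distance between the two zeros can be given at the level of the geometry as well. Counted from the complex of the two partners the barrier in electronic energy at B3LYP-D3(BJ)/def2-SVP in the gas phase is 9.7 kcal/mol higher than counted from the separated molecules. Keep basis-set superposition in mind: with a double-zeta basis, partners that sit close use each other's basis functions, so the complex and the saddle point both come out a few kcal/mol too low relative to the separated molecules.

Now the zero returns to the separated molecules, and the level of theory is the thing that varies. Keeping the structures of the saddle point and of the minima on both sides as B3LYP-D3(BJ)/def2-SVP gave them, the barrier in electronic energy above the separated molecules in the gas phase is 3.1 kcal/mol at B3LYP-D3(BJ)/def2-SVP, 7.7 kcal/mol at M06-2X/6-311+G(d,p), 9.9 kcal/mol at M06-2X/def2-TZVP and 8.7 kcal/mol at ωB97M-V/def2-TZVP. The first entry in that series is the level of the geometry, and the shifts are counted from it. Set against B3LYP-D3(BJ)/def2-SVP, M06-2X/6-311+G(d,p)//B3LYP-D3(BJ)/def2-SVP raises the barrier, counted from the separated molecules, by 4.6 kcal/mol, both in electronic energy in the gas phase. In the same way, set against B3LYP-D3(BJ)/def2-SVP, M06-2X/def2-TZVP//B3LYP-D3(BJ)/def2-SVP raises the barrier, counted from the separated molecules, by 6.8 kcal/mol, both in electronic energy in the gas phase.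

Where does the step lead? C2, N4, O7, C3 and C1 now form a closed ring in `CC[C@H]1C(C(F)F)=CON1C`. The step has a reaction energy in electronic energy between the minima at the two ends of the path at B3LYP-D3(BJ)/def2-SVP in the gas phase that comes to -46.6 kcal/mol. It also has a reaction energy in electronic energy between the minima at the two ends of the path at ωB97M-V/def2-TZVP//B3LYP-D3(BJ)/def2-SVP in the gas phase that comes to -48.8 kcal/mol.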